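The drawing comes first: `C[c:2]1cc[o:5][c:8]1[C:1]([NH:4][c:6]1cc(F)c(N2C(=O)c3ccccc3C2=O)c(F)c1)=[O:3]`. Your question was this: how high is the barrier for turning this amide about its central bond? Begin at the phthalimide, whose nitrogen sits on a benzene ring with a fluorine on each side of it. Across that ring lies C6, bonded to N4, which also carries H4 and is bonded to the carbonyl carbon C1 with its oxygen O3. Beyond C1 comes C8 of a furan, flanked by the ring oxygen O5 and by C2, which bears a methyl group. The bond that moves is C1-N4. What happens here is a rotation around the bond from carbon to nitrogen of an N-aryl amide. All the numbers further down come from one calculation. Behind the energies and geometries stands a neural network potential named OrbMol v2. Before those numbers, here is the forecast made from the drawing alone.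

The forecaster took the start for the usual extended amide, with the aryl ring beside O3 and H4 reaching toward O5 in a weak contact. Carrying the aryl ring across to the furan side gave up that contact and pressed the ring against the methyl-bearing neighbour, though the forecaster allowed that the aryl ring and the furan could both turn to soften this, and it judged the phthalimide too remote to matter. For the barrier, it reasoned that the cost lay in breaking the donation from nitrogen into the carbonyl. That donation seemed weaker here than in a simple alkyl amide, as the aryl ring shared the electrons of nitrogen, the electron-rich furan also fed the carbonyl, and the gas phase offered no help to a polar ground state. Against this it set the electron-poor fluorinated ring, which it mistakenly thought made the twisted form less comfortable (such a ring in fact draws on the nitrogen lone pair and eases the twist), and the loss of the weak contact. At the saddle point it pictured nitrogen puckering and the C1-N4 bond giving up its partial double bond and stretching.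

Now the calculated numbers. Counting starts at the starting minimum, in gas-phase electronic energy. The turn passes through a saddle point 15.9 kcal/mol above the start. The path was followed from one initial conformer. The guess of 16.0 kcal/mol for the barrier was 0.1 kcal/mol too high. The step ends 5.7 kcal/mol above its start, and that leaves a barrier of 10.2 kcal/mol for the way back. On end minus start the forecaster said 5.0 kcal/mol, which is 0.7 kcal/mol too low. The potential imitates ωB97M-V in def2-TZVPD.

Next, follow the atoms through the turn. The side of O3 is held by C6 at the start and by H4 at the end. The torsion angle O3-C1-N4-H4 is about 180° at the start, 74° in the transition state and about 10° at the end. At the start the torsion angle O3-C1-N4-C6 is about 0°, at the saddle point -65°, at the end about -155°. At the saddle point both groups on N4 lean toward O3, one on each face of the carbonyl plane. Now take the bond that turns. At the start C1-N4 is 1.37 Å, at the transition state 1.44 Å, at the end 1.38 Å. For the axis at the saddle point the guess came to 1.43 Å, 0.01 Å too short. Two further readings complete the picture. At the transition state the total of the bond angles around N4 comes to about 345°; it is 360° at the start and 358° at the end. Just one of the two ways over the top was followed. C1-O3 comes to 1.21 Å in the transition state, against 1.22 Å at the start and 1.22 Å at the end. Finally, look outward to the furan. The contact H4···O5 moves from 2.2 Å at the start to 3.3 Å in the transition state and to 3.8 Å at the end. The twist about C8-C1 (zero when flat) goes from about 0° at the start to about 0° in the transition state and to about 25° at the end.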